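Bonds to track in `[c:6]1c(N(C(=O)Nc2cc(F)cc(F)c2)C[CH:8]=[CH2:3])n(C)nc1C(C)(C)C>>[CH2:3][C@@H:8]1[c:6]2c(n(C)nc2C(C)(C)C)N(C1)C(=O)Nc1cc(F)cc(c1)F`: C8-C6 forms and C3-C8 turns into a single bond, and the drawing shows no bond breaking. C6 is the carbon drawn with an open valence, in the ring that holds two adjacent nitrogens. One neighbour of C6 carries the tert-butyl group. The other neighbour carries the nitrogen that bears the allyl group, whose inner carbon is C8 and whose terminal carbon is C3. That same nitrogen also bears a carbonyl, linked through a second nitrogen to a difluorophenyl ring. In the product, C8 is a ring atom and C3 hangs off it as a methylene radical. What happens here is a closure of a five-membered ring by an aryl radical onto an allyl group. Open questions for later me: how close are C6 and C8 in the transition state? What has happened to the alkene bond there? How high is the climb, and where does the step finish? The saddle point has C8-C6 of length 2.23 Å at the transition state, against C8-C6 measuring 1.52 Å at the end of the path. The alkene bond has a C3-C8 distance of 1.32 Å at the start of the path, C3-C8 measuring 1.35 Å in the transition state and C3-C8 measuring 1.48 Å at the path's product end. On to the energies: barriers count from the reactant-side minimum, as gas-phase electronic energy. Coordinates and energies were taken from OrbMol v2, a neural network potential. For the step as drawn, the calculation yields a 6.6 kcal/mol barrier. The computed balance of the step is a reaction energy that comes to -27.0 kcal/mol from start to end of the path. The path was followed from one starting conformer. The potential was built to copy ωB97M-V with def2-TZVPD.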